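`COC(=O)[C:1](C#N)=[N+:3]=[N-:8].CC(=O)O[CH:9]=[CH2:7]`

The ring in which the bonds change has five atoms, C1, N3, N8, C7 and C9, and the reaction that builds it is `COC(=O)[C:1](C#N)=[N+:3]=[N-:8].CC(=O)O[CH:9]=[CH2:7]>>COC(=O)[C@@:1]1(C#N)[N:3]=[N:8][CH2:7][C@@H:9]1OC(C)=O`.

The step drawn here, read from left to right, is a 1,3-dipolar cycloaddition of a diazo compound to an alkene.

What does each side hold? On the left stand two molecules. The diazo compound `COC(=O)[C:1](C#N)=[N+:3]=[N-:8]` has C1 as its diazo carbon, and C1 bears a methyl ester group and a cyano group beside the chain to N3 and N8. N3 carries a formal positive charge and N8 a formal negative one. The alkene `[CH2:7]=[CH:9]OC(C)=O` is vinyl acetate: C9 bears the acetate oxygen and one hydrogen, and C7 is the terminal methylene end. On the right stands one molecule, `COC(=O)[C@@]1(C#N)N=NC[C@@H]1OC(C)=O`, which carries no formal charges.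

Which bonds are new? C1-C9 forms, and N8-C7 forms. The diazo carbon is joined to the carbon that bears the acetate oxygen, and the terminal nitrogen is joined to the methylene end.

Which bonds are gone? No atom leaves either molecule. C1-N3 drops to a single bond, and C9-C7 drops to a single bond.

What do the reacting atoms become? C1 and C9 are the two stereocentres of the product, each drawn with a defined configuration, and C1 has no hydrogen. C7 is a ring methylene group. N3 and N8 stand in the ring joined by a double bond.

Energies, geometries and harmonic frequencies alike come from B3LYP-D3(BJ)/def2-SVP, gas phase; throughout this class two molecules become one; both reaction energies are differences between the separate, relaxed molecules of the two sides, product side less reactant side; free energies are for ideal gases at 298.15 K, each species at 1 atm.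

This step has an electronic reaction energy of -23.6 kcal/mol; in free energy it stands at -6.0 kcal/mol: a correction of +17.6 kcal/mol.

The entropy term alone comes to +15.0 kcal/mol: the product is one molecule where two moved and turned freely, and that motion is now vibration; the rest of the correction, +2.6 kcal/mol, is zero-point energy and thermal enthalpy.

Taking every class together, over 22,021 computed steps in which two molecules become one, none larger than 28 non-hydrogen atoms, the correction has a median of +18.1 kcal/mol, and four in five lie between +16.1 kcal/mol and +19.7 kcal/mol; where no class is known, add 18.1 kcal/mol to the electronic reaction energy and keep a margin of 2.0 kcal/mol. That margin comes from the classes counted, most of them cycloadditions, and does not hold for every class: many steps that join two molecules add only about 15 kcal/mol.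

For the 719 steps counted in this class alone the correction has a median of +18.4 kcal/mol and spans +17.2 kcal/mol to +19.5 kcal/mol in four cases of five; this step's own correction lies inside that range.

To estimate the reaction energy in free energy of a further step of this class, add 18.4 kcal/mol to its electronic reaction energy and allow 1.2 kcal/mol, that range's farthest reach from its median; neither margin says how accurate a reaction energy is at this level: each measures the spread of the correction.

This step by the coarser rule: -5.5 kcal/mol, against -6.0 kcal/mol from the calculation, a gap of 0.5 kcal/mol, inside that rule's margin of 2.0 kcal/mol.

The class's rule on this step: -23.6 kcal/mol plus 18.4 kcal/mol gives -5.2 kcal/mol, 0.8 kcal/mol from the computed -6.0 kcal/mol, inside the class's margin of 1.2 kcal/mol; here the coarser rule comes nearer.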